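The forecaster's first look falls on `C/[N+:2]([CH2-:6])=[CH:3]\[C:5](C)=O.Cl[C:8]#[CH:4]>>C[N:2]1[CH2:6][CH:4]=[C:8](Cl)[C@@H:3]1[C:5](C)=O`. As drawn, from left to right, this step is a 1,3-dipolar cycloaddition of an azomethine ylide to an alkyne. Partner A is `[CH2-:6]/[N+:2](C)=[CH:3]/[C:5](C)=O`, which bears N2, C3, C5 and C6, and partner B is `[CH:4]#[C:8]Cl`, which bears C4 and C8. The drawn product is a five-membered ring of N2, C6, C4, C8 and C3. It keeps a double bond between C4 and C8, with the chlorine on C8 and the acetyl group on C3. Two bonds form, C3-C8 and C6-C4, and C8-C4 drops from a triple to a double bond, while N2-C3 drops from a double to a single bond.

The forecaster reasoned that the bare methylene C6 would be the more nucleophilic end of partner A. It reasoned that the inductive pull of chlorine would leave C4 electron-poor and the more electrophilic alkyne carbon. The C6-C4 contact should then be the shorter of the two at the transition state. The forecaster thought that the acetyl group would spread the charge on C3. It expected the chlorine on C8 to hold that contact back as well, and C3-C8 should stay the longer one. The forecaster inferred an early transition state from the exothermic ring closure. Both contacts should stay remote from their final single-bond lengths. The forecaster judged partner A a reactive dipole and partner B a decent partner. It argued that the acetyl group would stabilise partner A and that the complex would already be bound. Both effects should add to the climb toward the transition state.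

The calculation locates a saddle point with a single imaginary frequency of 327i cm-1. The motion runs over both contacts: C3-C8 makes up 42% of the stretching of the two forming bonds in the imaginary mode, and C6-C4 makes up 58% of the stretching of the two forming bonds in the imaginary mode. The optimised structure has C3-C8 measuring 2.55 Å at the transition state. The forecast of 2.60 Å for C3-C8 was 0.05 Å too long, which counts as a hit. The other contact shows C6-C4 measuring 2.40 Å. For this distance, the forecast of 2.20 Å for C6-C4 was 0.20 Å too short. The ring of the product has C3-C8 measuring 1.52 Å at the product end of the path and C6-C4 measuring 1.50 Å.

The next question is how far the electrons have moved. The charges are IAO charges and the bond orders are of Wiberg's kind, in the IAO basis, at B3LYP-D3(BJ)/def2-SVP. The saddle point has C3-C8 with a bond order of 0.18 at the transition state and C6-C4 with a bond order of 0.23. C3-C8 has made 18% of its change in bond order, and C6-C4 has made 22% of its change in bond order. Averaged over the pair, the two forming bonds have made 20% of their change in bond order on average. As to the position of the saddle point along the path, the blind forecast that the transition state would be early holds: the saddle point is early. With a synchronicity of 0.90 at the transition state, C6-C4 and C3-C8 are about equally far along at the transition state. The path has a single stage. Elsewhere in the framework the saddle point has C8-C4 with a bond order of 2.58 at the transition state, C3-C5 with a bond order of 1.15 and C6-N2 with a bond order of 1.42.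

Charge moves between the partners on the way up: partner A has given up 0.13 e of charge at the transition state, and partner B has taken up 0.13 e of charge at the transition state. The acetyl-bearing end of partner A goes from -0.24 e on C3 at the reactant end of the path to -0.19 e on C3 at the transition state. Its methylene end goes from -0.27 e on C6 at the reactant end of the path to -0.22 e on C6 at the transition state. The chlorine-bearing carbon of partner B goes from -0.10 e on C8 at the reactant end of the path to -0.14 e on C8 at the transition state. The terminal carbon of partner B goes from -0.24 e on C4 at the reactant end of the path to -0.26 e on C4 at the transition state.

Energies come next, and unless something else is named, an energy here is an electronic energy at ωB97M-V/def2-TZVP on geometries from B3LYP-D3(BJ)/def2-SVP in the gas phase and a barrier is counted from the complex of the two partners. Partner A has the HOMO of partner A at -5.2 eV at B3LYP-D3(BJ)/def2-SVP and the LUMO of partner A at -1.5 eV at B3LYP-D3(BJ)/def2-SVP. Partner B has the HOMO of partner B at -7.5 eV at B3LYP-D3(BJ)/def2-SVP and the LUMO of partner B at 0.9 eV at B3LYP-D3(BJ)/def2-SVP. The gap from the HOMO of partner A to the LUMO of partner B at B3LYP-D3(BJ)/def2-SVP, 6.2 eV, and the gap from the HOMO of partner B to the LUMO of partner A at B3LYP-D3(BJ)/def2-SVP, 6.1 eV, are about the same. Over the whole step the calculation gives a reaction energy that comes to -76.4 kcal/mol between the minima at the two ends of the path, in electronic energy at ωB97M-V/def2-TZVP//B3LYP-D3(BJ)/def2-SVP in the gas phase. The climb to the saddle point comes out as a barrier of 8.3 kcal/mol above the complex of the two partners, in electronic energy at ωB97M-V/def2-TZVP//B3LYP-D3(BJ)/def2-SVP in the gas phase. The blind forecast of 10.0 kcal/mol for the barrier in electronic energy above the complex of the two partners at ωB97M-V/def2-TZVP//B3LYP-D3(BJ)/def2-SVP in the gas phase was 1.7 kcal/mol too high, which counts as a hit.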